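`O=[c:8]1[o:2][c:5](-c2ccccc2)[n:1][n:9]1-c1cc(F)cc(F)c1`

As drawn, C5 carries a phenyl group, N9 carries a phenyl ring with fluorine at both meta positions, and C8 carries a carbonyl oxygen outside the ring. N1 has no substituent and stands between C5 and N9. The whole change on one line: `O=[c:8]1[o:2][c:5](-c2ccccc2)[n:1][n:9]1-c1cc(F)cc(F)c1>>O=[C:8]=[O:2].Fc1cc(F)cc([N-:9][N+:1]#[C:5]c2ccccc2)c1`. The step drawn here, read from left to right, is a loss of carbon dioxide from a 1,3,4-oxadiazol-2(3H)-one to a nitrile imine.

Going round the reactant, `O=[c:8]1[o:2][c:5](-c2ccccc2)[n:1][n:9]1-c1cc(F)cc(F)c1`, the ring has five atoms: C8, O2, C5, N1 and N9. C8 is bonded to O2 and N9 inside the ring. O2 links C8 to C5, and N9 links N1 back to C8. Three of the five ring atoms are heteroatoms, and the two nitrogens are bonded to each other. In a drawing with alternating bonds, C5-N1 is the double bond of the ring.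

Two bonds break, both of them in the ring: C5-O2 and N9-C8. With those two gone, the ring is open and there are two separate fragments. One holds C8, O2 and the carbonyl oxygen. The other holds C5, N1 and N9 in an open chain. The two aryl groups stay on C5 and N9 as drawn.

C8-O2 rises to a double bond, so C8 now has two double bonds to oxygen, and that fragment is `O=C=O`. The other product is `Fc1cc(F)cc([N-:9][N+:1]#[C:5]c2ccccc2)c1`: C5-N1 is now drawn as a triple bond, N1 bears a formal plus charge, and N9 bears a formal minus charge.

Gas phase, electronic energies, barriers from the reactant at its lowest located minimum; the geometries come from B3LYP-D3(BJ)/def2-SVP. This step's barrier reads 53.0 kcal/mol at B3LYP-D3(BJ)/def2-SVP and 50.1 kcal/mol at B3LYP-D3(BJ)/def2-TZVP, a move by -2.9 kcal/mol. The class's own record, 35 steps computed alike: a median move of -2.8 kcal/mol, eight of ten from -3.3 kcal/mol to -2.5 kcal/mol: this step lies inside that span. The barrier at B3LYP-D3(BJ)/def2-SVP with the class's median added came within 0.5 kcal/mol of the barrier at B3LYP-D3(BJ)/def2-TZVP in eight of ten or more of these steps: allow for as much on a next step of the class. For this step the sum is 50.2 kcal/mol and the barrier at B3LYP-D3(BJ)/def2-TZVP 50.1 kcal/mol: 0.1 kcal/mol apart, within the allowance. This step's barrier is better taken from ωB97M-V/def2-TZVP, which on the same geometries gives 59.6 kcal/mol.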